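In `C/[N:2]=[CH:4]/[CH:8]=[C:5](/c1cccc(Cl)c1)[O:3][C:7](C)=O>>C[N:2](/[CH:4]=[CH:8]\[C:5](c1cccc(Cl)c1)=[O:3])[C:7](C)=O`, N2-C7 forms and O3-C7 breaks. Everything else that changes is a matter of bond order along the chain between those two heteroatoms.

Start with the reactant as drawn. N2 carries a methyl group and stands in a double bond to C4. C4 is joined by a single bond to C8, and C8 stands in a double bond to C5. C5 holds O3 and an aryl ring, which bears chlorine meta to the point of attachment. O3 in turn holds the acetyl carbon C7, so the reactant is an enol ester as well as an imine.

Now the product as drawn. C7 is bonded to N2, and N2 carries three carbons: its methyl group, C4 and C7. That nitrogen is an amide nitrogen, and O3 is a ketone oxygen on C5. The acetyl group keeps its methyl group and its carbonyl oxygen, and the aryl ring stays on C5, so neither enters the bond changes.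

Along the chain from N2 to O3, N2-C4 drops to a single bond, C4-C8 rises to a double bond, C8-C5 drops to a single bond and C5-O3 rises to a double bond. The two structures are isomers, and neither bears a formal charge. The drawn double bonds also have a geometry: O3 and C4 stand cis across the C8-C5 double bond of the reactant, and N2 and C5 stand cis across the C4-C8 double bond of the product.

How high is the barrier to this acyl transfer?

Each number in a solvent rests on single points at the gas-phase geometries, in electronic energy at B3LYP-D3(BJ)/def2-SVP, and is set against the gas phase; the barrier is counted from the minimum at the reactant end of the path; up to 0.5 kcal/mol counts as about the same. The calculation finds a barrier of 7.1 kcal/mol in the gas phase for this acyl transfer. Acetonitrile lowers the barrier by 1.8 kcal/mol in the conductor-like model and lowers it by 1.9 kcal/mol in SMD. Toluene lowers the barrier by 0.9 kcal/mol in the conductor-like model and lowers it by 1.2 kcal/mol in SMD. In the conductor-like model the barrier comes out 0.9 kcal/mol lower in acetonitrile than in toluene. By charge is meant the IAO charge. The labelled atoms are the imine nitrogen N2, the enol oxygen O3, the chain carbons C4, C8 and C5, and the acetyl carbon C7; at them N2-C7 forms, O3-C7 breaks, N2-C4 drops to a single bond, C8-C5 drops to a single bond, C4-C8 rises to a double bond and C5-O3 rises to a double bond. At the transition state the labelled atoms bear about as much charge, signs aside, as at the reactant end of the path. Take 100 steps computed alike whose labelled atoms bear about as much charge, signs aside, at the transition state: acetonitrile in the conductor-like model lowers the barrier in 46 of them, leaves it about the same in 36 and raises it in 18; this step is among the 46 with the lower barrier; in SMD acetonitrile lowers this step's barrier.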